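`CCC[C:4]#[N+:5][S-:3].C1CC1[CH:8]=[CH2:9]>>CCC[C:4]1=[N:5][S:3][C@@H:8](C2CC2)[CH2:9]1`

`CCC[C:4]#[N+:5][S-:3].CCS[CH:8]=[CH2:9]>>CCC[C:4]1=[N:5][S:3][C@H:8](SCC)[CH2:9]1`

Each of the two reactions drawn here, read from left to right, is a 1,3-dipolar cycloaddition of a nitrile sulfide to an alkene.

Only one thing changes between the two drawings: the group on C8 is a cyclopropyl ring in the cyclopropyl member and an ethylthio group, bound through its sulfur, in the ethylthio member. The nitrile sulfide is the same molecule in both: a propyl chain on C4, C4 triple-bonded to N5, N5 bonded to S3, with the formal plus charge on N5 and the formal minus charge on S3. The other partner is an alkene with a double bond between C8 and C9; C9 is a bare methylene end, and C8 carries one hydrogen and the varied group. The bond changes are the same for both members. Two bonds form: C4-C9 and S3-C8. C9-C8 drops to a single bond, and C4-N5, triple on the left, is drawn double on the right. Nothing is drawn as breaking completely. The varied group sits directly on a reacting atom: C8, one end of the new S3-C8 bond. Each product is a five-membered ring with one sulfur and one nitrogen in it. Reading round it: C4, N5, S3, C8, C9. The propyl chain stays on C4 and the varied group stays on C8, a stereocentre in each product as drawn.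

Two barriers that lie 1.0 kcal/mol or less apart count as too close to call; the zero of both barriers is the separated molecules; both levels are asked on one set of geometries, optimised at B3LYP-D3(BJ)/def2-SVP; the numbers compared are electronic energies in the gas phase.

At M06-2X/def2-TZVP one finds a barrier of 10.9 kcal/mol for the cyclopropyl member and of 8.6 kcal/mol for the ethylthio member; the gap is 2.3 kcal/mol, and the lower barrier is the ethylthio member's.

The cyclopropyl member's barrier stands at 9.7 kcal/mol and the ethylthio member's at 7.7 kcal/mol at ωB97M-V/def2-TZVP: the two lie 2.0 kcal/mol apart, and the ethylthio member has the lower barrier.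

The change from M06-2X/def2-TZVP to ωB97M-V/def2-TZVP moves the cyclopropyl member's barrier by -1.2 kcal/mol and the ethylthio member's by -0.9 kcal/mol; taken as the ethylthio member's barrier less the cyclopropyl member's, the gap is -2.3 kcal/mol at M06-2X/def2-TZVP and -2.0 kcal/mol at ωB97M-V/def2-TZVP, a move of 0.3 kcal/mol.

Taking the counted pairs of the class together, 1,039 pairs of 586 reactions, the median size of a barrier's move is 1.3 kcal/mol, that of a gap's move 0.3 kcal/mol; 0.5 kcal/mol or less holds for eight of ten gaps; 696 of the pairs have a gap that is called at M06-2X/def2-TZVP: at ωB97M-V/def2-TZVP the order is kept in 641 of these, turned round in none and too close to call in 55; this pair is one of those counted.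

As for a further pair of this class, the gap at M06-2X/def2-TZVP stands for the gap at ωB97M-V/def2-TZVP, give or take 0.5 kcal/mol in eight cases of ten; a single barrier is another matter: its median move, 1.3 kcal/mol, is at least twice the gap's, 0.3 kcal/mol; these numbers are on the change of level alone, not on how true either level is.

This pair's own move of the gap, 0.3 kcal/mol, lies within the 0.5 kcal/mol of eight in ten; the ethylthio member has the lower barrier at M06-2X/def2-TZVP and at ωB97M-V/def2-TZVP alike: the order holds.

How often such an estimate holds was counted on some computed cases of the class; for further cases it may hold less often.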